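Notes to self on what "the barrier" means for this cycloaddition. The azide `C=CC[N:2]=[N+:3]=[N-:9]` carries an allyl group on N2; N3 is the central nitrogen and N9 the terminal one. The alkene `[CH2:5]=[C:7](C)C` has an unsubstituted methylene end, C5, and a carbon with two methyl groups, C7. N2-C5 forms and N9-C7 forms, which closes the five-membered ring of `C=CC[N:2]1[CH2:5][C:7](C)(C)[N:9]=[N:3]1`. C5-C7 drops to a single bond, and so does N2-N3.

From the structures alone, the forecaster reasoned that the terminal nitrogen should go to the methyl-bearing carbon on electronic grounds, which is probably mistaken, since that nitrogen is the azide's electrophilic end and would be better matched with the methylene carbon. It thought that the two methyl groups would get in the way of the new N9-C7 bond, and that the alkene would bring no rate enhancement. The forecaster judged the allyl group to be a bystander. For the energy balance it reasoned that swapping two pi bonds for two sigma bonds should pay off, but that giving up the stabilisation of the azide would eat into the payoff.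

Convention before any number: energies are given in electronic energy at ωB97M-V/def2-TZVP//B3LYP-D3(BJ)/def2-SVP in the gas phase, unless something else is named, and a barrier is counted from the separated molecules. With that fixed, the calculation gives a 21.9 kcal/mol barrier in electronic energy above the separated molecules at ωB97M-V/def2-TZVP//B3LYP-D3(BJ)/def2-SVP in the gas phase. The blind forecast of 25.0 kcal/mol for the barrier in electronic energy above the separated molecules at ωB97M-V/def2-TZVP//B3LYP-D3(BJ)/def2-SVP in the gas phase came out 3.1 kcal/mol too high. On the energy balance of the whole step, the blind forecast of -24.0 kcal/mol for the reaction energy in electronic energy between the separate, relaxed molecules of the two sides at ωB97M-V/def2-TZVP//B3LYP-D3(BJ)/def2-SVP in the gas phase came out 8.4 kcal/mol too high.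

Now the kinds of energy, one at a time. Zero-point energy is the vibrational energy that a molecule keeps even in its lowest vibrational state. Adding it leads to a 23.0 kcal/mol barrier in electronic energy with zero-point energy above the separated molecules at ωB97M-V/def2-TZVP//B3LYP-D3(BJ)/def2-SVP in the gas phase. The enthalpy version of the same saddle point is a 22.3 kcal/mol barrier in enthalpy above the separated molecules at ωB97M-V/def2-TZVP//B3LYP-D3(BJ)/def2-SVP in the gas phase. The step to free energy is the one to watch: going from electronic energy to free energy (harmonic, 1 atm) at B3LYP-D3(BJ)/def2-SVP in the gas phase raises the barrier, counted from the separated molecules, by 13.8 kcal/mol. Quoted as a barrier, that is a 35.6 kcal/mol barrier in free energy (harmonic, 1 atm) above the separated molecules at ωB97M-V/def2-TZVP//B3LYP-D3(BJ)/def2-SVP in the gas phase. Switching the treatment of the low modes leaves me with a 35.9 kcal/mol barrier in free energy (low modes after Grimme, 1 atm) above the separated molecules at ωB97M-V/def2-TZVP//B3LYP-D3(BJ)/def2-SVP in the gas phase. Changing the standard state of the harmonic value yields a 33.7 kcal/mol barrier in free energy (harmonic, 1 M) above the separated molecules at ωB97M-V/def2-TZVP//B3LYP-D3(BJ)/def2-SVP in the gas phase.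

Last, the starting point of the count. The two partners form a complex ahead of the saddle point, and counting from there I get a 24.7 kcal/mol barrier in electronic energy above the complex of the two partners at ωB97M-V/def2-TZVP//B3LYP-D3(BJ)/def2-SVP in the gas phase. The free-energy counterpart from that zero is a 28.5 kcal/mol barrier in free energy (harmonic, 1 M) above the complex of the two partners at ωB97M-V/def2-TZVP//B3LYP-D3(BJ)/def2-SVP in the gas phase. At the level of the geometries, counted from the complex of the two partners the barrier in electronic energy at B3LYP-D3(BJ)/def2-SVP in the gas phase is 4.4 kcal/mol higher than counted from the separated molecules. One caution: in a basis of this size each partner borrows the other's basis functions once the two are close, which lowers the complex and the transition state by a few kcal/mol against the separated molecules (basis-set superposition).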